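`C/[N:8]=[CH:6]/[C:4](C(F)F)=[N+:7]=[N-:3]`

A methyl group sits on the imine nitrogen N8, and the imine carbon C6 carries one hydrogen. C6 is bonded to C4, the carbon of the diazo group, which also bears a difluoromethyl group. The reaction as drawn is `C/[N:8]=[CH:6]/[C:4](C(F)F)=[N+:7]=[N-:3]>>C[n:8]1[cH:6][c:4](C(F)F)[n:7][n:3]1`. The step drawn here, read from left to right, is a ring closure of an alpha-diazoimine to a 1,2,3-triazole. Reactant and product are isomers: a single molecule reacts, and no atom enters or leaves. In the reactant, the five atoms N8, C6, C4, N7 and N3 make up an open chain in that sequence. N8 has a double bond to C6 and a single bond to the methyl carbon. The central diazo nitrogen N7 carries the formal positive charge, and the terminal nitrogen N3, bonded to N7 alone, carries the formal negative charge. The two ends of the chain, N8 and N3, share no bond in the reactant. N8-N3 forms in this step, and it is the one new bond; no bond breaks. In a drawing of the product with localised bonds, N8-C6 and C4-N7 drop to single bonds and C6-C4 rises to a double bond, while N7-N3 is drawn as a double bond on both sides. No bond of the methyl group or of the difluoromethyl group changes. The product is a neutral five-membered ring in which N8 bears the methyl group and is bonded to N3 as well as C6, C6 bears its hydrogen, C4 bears the difluoromethyl group, and N7 and N3 bear no substituent and no formal charge. Counted from the minimum at the reactant end of the path: electronic energies, gas phase, geometries from B3LYP-D3(BJ)/def2-SVP throughout. The barrier of this step: 6.3 kcal/mol at B3LYP-D3(BJ)/def2-SVP; 8.4 kcal/mol at ωB97M-V/def2-TZVP; the move, +2.1 kcal/mol. Of its class 31 steps are computed alike: for them that move has a median of +2.3 kcal/mol, and eight of ten lie between +2.1 kcal/mol and +2.3 kcal/mol: this step lies at the lower edge of that span. A next step of this class computed alike: its barrier at B3LYP-D3(BJ)/def2-SVP plus the class's median, give or take 0.2 kcal/mol, is what to expect at ωB97M-V/def2-TZVP: it held in eight of ten or more of these steps. For this step the sum is 8.6 kcal/mol and the barrier at ωB97M-V/def2-TZVP 8.4 kcal/mol: 0.2 kcal/mol apart, within the allowance; taken as it is, the barrier at B3LYP-D3(BJ)/def2-SVP misses that at ωB97M-V/def2-TZVP by 2.1 kcal/mol; this step is one of the 31 steps counted.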